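Notes to self on the pair `C[C:9]([C:4](=[O:6])[OH:7])=[C:1](N)N>>C[C:9](=[C:4]=[O:6])[C:1](N)(N)[OH:7]` and `C[O:7][C:4](=[O:6])[C:9](C)=[C:1](N)N>>C[O:7][C:1](N)(N)[C:9](C)=[C:4]=[O:6]`. What stays the same: the carbon skeleton, the two amino groups on C1, the methyl group on C9 and the carbonyl oxygen O6 on C4. In both, O7 leaves C4 and lands on C1, and the reacting atoms C1, C9, C4 and O7 make a ring of four atoms at the transition state. C1-O7 forms and C4-O7 breaks. In the drawn structures C1-C9 drops to a single bond and C4-C9 rises to a double bond, which leaves a ketene unit at C4 in the product.

What changes: the group on O7, hydrogen in `CC(C(=O)O)=C(N)N` and methyl in `COC(=O)C(C)=C(N)N`. That group sits directly on the migrating atom, the one that is part of both the new bond and the lost one.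

Questions to keep open. How high is the climb in each member? How far has the breaking bond come at the top? What charge does O7 carry while it travels? Where does the step end in energy?

Conventions before any energy: the level is ωB97M-V/def2-TZVP//B3LYP-D3(BJ)/def2-SVP in the gas phase and the energies are given in electronic energy, unless something else is named; a barrier is counted from the minimum at the reactant end of the path. On the climb, the calculation gives that going from the hydrogen member to the methyl member lowers the barrier in electronic energy above the minimum at the reactant end of the path at ωB97M-V/def2-TZVP//B3LYP-D3(BJ)/def2-SVP in the gas phase by 3.6 kcal/mol, from 51.9 kcal/mol to 48.3 kcal/mol.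

Now the two transition states. For everything below, charges are IAO charges and bond orders are Wiberg bond orders in the IAO basis, at B3LYP-D3(BJ)/def2-SVP. The varied group hangs on O7, and the bond to ask about next is C4-O7. The calculation finds that C4-O7 has covered 58% of the way to its product bond order at the transition state of the hydrogen member. In the other case, C4-O7 has covered 63% of the way to its product bond order at the transition state of the methyl member.

Next, O7 itself: according to the calculation, the charge on O7 at the transition state of the hydrogen member, -0.58 e, is more negative than that at the transition state of the methyl member, -0.44 e.

For the remaining reacting atoms and the new bond, the calculation finds that the two members are about the same in the share of its change in bond order that C1-O7 has made, the charge on C1 and the charge on C4, all at the transition state. As for the place of the top along the path, the transition state is central in both members.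

Finally the end point of the step: by the calculation, the reaction energy in electronic energy between the minima at the two ends of the path at ωB97M-V/def2-TZVP//B3LYP-D3(BJ)/def2-SVP in the gas phase for the hydrogen member, 34.3 kcal/mol, and that for the methyl member, 34.0 kcal/mol, are about the same.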